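What sits on the reacting atoms? In `C[Se@@:3](=[O:4])[CH2:9][CH2:1]c1ccoc1`, Se3 carries a methyl group and O4, C9 is a methylene joined to Se3 and to C1, and C1 bears H1 and a 3-furyl ring. The second member, `COC(=O)c1ccc([CH2:1][CH2:9][Se@:3](C)=[O:4])cc1`, has the same selenium end and the same chain, and its C1 bears a 4-(methoxycarbonyl)phenyl ring. The one change therefore stands directly on C1, a reacting atom.

Which bonds are involved? The reaction as drawn for the 3-furyl member is `C[Se@@:3](=[O:4])[CH2:9][CH2:1]c1ccoc1>>C[Se:3][OH:4].c1cc([CH:1]=[CH2:9])co1`. H1-O4 forms, H1-C1 and C9-Se3 break, Se3-O4 drops to a single bond, and C1-C9 rises to a double bond. The second member changes the same bonds.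

What should the ring on C1 do to the barrier? The forecaster reasoned that H1 would move to O4 somewhat ahead of the loosening of C9-Se3, with a partial negative charge on C1. The forecaster expected the ester to stabilise that charge through the ring, into the carbonyl. The forecaster thought the 3-furyl ring a poorer acceptor of that charge. The forecaster expected the 4-(methoxycarbonyl)phenyl member to have the lower barrier and guessed a small margin between the two.

For the energies, the level is ωB97M-V/def2-TZVP//B3LYP-D3(BJ)/def2-SVP in the gas phase and the energies are given in electronic energy, unless something else is named; a barrier is counted from the reactant at its lowest located minimum. On the direction of the effect, the blind forecast that the 4-(methoxycarbonyl)phenyl member would have the lower barrier holds: the barrier in electronic energy above the reactant at its lowest located minimum at ωB97M-V/def2-TZVP//B3LYP-D3(BJ)/def2-SVP in the gas phase for the 4-(methoxycarbonyl)phenyl member, 24.0 kcal/mol, is lower than that for the 3-furyl member, 26.3 kcal/mol. The blind forecast of 1.7 kcal/mol for the gap by which the 4-(methoxycarbonyl)phenyl member would lie below the other, both barriers taken in electronic energy above the reactant at its lowest located minimum at ωB97M-V/def2-TZVP//B3LYP-D3(BJ)/def2-SVP in the gas phase, came out 0.6 kcal/mol too small, which counts as a hit.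

How large is the effect of the change on C1? Set side by side, the barrier in electronic energy above the reactant at its lowest located minimum at ωB97M-V/def2-TZVP//B3LYP-D3(BJ)/def2-SVP in the gas phase of the 4-(methoxycarbonyl)phenyl member lies 2.3 kcal/mol below that of the 3-furyl member.

What do the two transition states look like? Bond orders are Wiberg bond orders in the IAO basis and charges are IAO charges, at B3LYP-D3(BJ)/def2-SVP. The group stands on C1, and the first question concerns H1, the atom passing from C1 to O4. H1-C1 and H1-O4 are about equally far along at the transition state of the 3-furyl member, and at the transition state of the 4-(methoxycarbonyl)phenyl member, H1-C1 and H1-O4 are about equally far along.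

Then comes C9-Se3, the bond at the other end of the chain: H1-C1 is further along than C9-Se3 at the transition state of the 4-(methoxycarbonyl)phenyl member.

Where does each transition state stand along the path? The transition state is central in both members.

What about the remaining measures of bonds and charges? Across these, the two members are about the same in the mean share of their change in bond order that the three forming and breaking bonds have made, the charge on H1, the charge on C1, the charge on C9, the charge on O4 and the synchronicity, all at the transition state.

Which charge remains to be read? On the selenium, the charge on Se3 at the transition state of the 4-(methoxycarbonyl)phenyl member, 0.78 e, is more positive than that at the transition state of the 3-furyl member, 0.75 e.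

Where does the step end? Between the separated products and the reactant, the reaction energy in electronic energy between the separate, relaxed molecules of the two sides at ωB97M-V/def2-TZVP//B3LYP-D3(BJ)/def2-SVP in the gas phase for the 3-furyl member, 1.2 kcal/mol, and that for the 4-(methoxycarbonyl)phenyl member, 2.0 kcal/mol, are about the same.

One further pair of barriers closes the comparison: the barrier in electronic energy above the reactant at its lowest located minimum at B3LYP-D3(BJ)/def2-SVP in the gas phase for the 3-furyl member, 19.6 kcal/mol, is higher than that for the 4-(methoxycarbonyl)phenyl member, 17.7 kcal/mol.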